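`C[CH2:3][N:2](O)[CH:6](C)[CH:4]=[CH2:5]`

The ring to keep in mind exists at the saddle point: six reacting atoms, H3, C3, N2, C6, C4 and C5, in the step drawn as `C[CH2:3][N:2](O)[CH:6](C)[CH:4]=[CH2:5]>>C/[CH:6]=[CH:4]\[CH3:5].C/[CH:3]=[N:2]/O`.

Reading the left side atom by atom: N2 carries the hydroxyl group and is bonded to two carbons, C3 and C6. C3 carries a methyl group and H3. C6 carries a methyl group and C4, and C4 is double-bonded to the methylene end C5. Now the changes. C5-H3 forms and C3-H3 breaks, which moves H3 from C3 to C5. N2-C6 breaks in the same step. C3-N2 rises to a double bond. C6-C4 rises to a double bond, and C5-C4 drops to a single bond. That makes one bond formed and two broken, and the one molecule `C=CC(C)N(O)CC` ends as two, `C/C=C\C` and `C/C=N/O`.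

All of that comes from the drawing alone. Open questions: how high is the barrier for this reorganisation, where do the two ends of the path lie relative to each other, and how far do those numbers differ from level to level?

The saddle point and the minima on both sides were optimised at B3LYP-D3(BJ)/def2-SVP. Every other level here is a single point on those geometries. Barriers are counted from the minimum at the reactant end of the path; unless something else is named they are given in electronic energy, in the gas phase, at B3LYP-D3(BJ)/def2-SVP. At the geometry's own level, the calculation gives a 40.2 kcal/mol barrier in electronic energy above the minimum at the reactant end of the path at B3LYP-D3(BJ)/def2-SVP in the gas phase. For the step as a whole it finds a -5.4 kcal/mol reaction energy in electronic energy between the minima at the two ends of the path at B3LYP-D3(BJ)/def2-SVP in the gas phase.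

On to the next level, same geometries. What barrier comes out there? The computed answer is a 41.2 kcal/mol barrier in electronic energy above the minimum at the reactant end of the path at B3LYP/def2-SVP//B3LYP-D3(BJ)/def2-SVP in the gas phase. The step as a whole comes to a -8.5 kcal/mol reaction energy in electronic energy between the minima at the two ends of the path at B3LYP/def2-SVP//B3LYP-D3(BJ)/def2-SVP in the gas phase. For the shift, in electronic energy in the gas phase, the change from B3LYP-D3(BJ)/def2-SVP to B3LYP/def2-SVP//B3LYP-D3(BJ)/def2-SVP moves the barrier, counted from the minimum at the reactant end of the path, by 1.0 kcal/mol, which counts as about the same.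

The last level to note is again a single point on those geometries. What barrier and what reaction energy belong to it? Here the calculation arrives at a 48.9 kcal/mol barrier in electronic energy above the minimum at the reactant end of the path at ωB97M-V/def2-TZVP//B3LYP-D3(BJ)/def2-SVP in the gas phase. Beside that barrier goes a -3.3 kcal/mol reaction energy in electronic energy between the minima at the two ends of the path at ωB97M-V/def2-TZVP//B3LYP-D3(BJ)/def2-SVP in the gas phase. And the shift for my notes: in electronic energy in the gas phase, the change from B3LYP-D3(BJ)/def2-SVP to ωB97M-V/def2-TZVP//B3LYP-D3(BJ)/def2-SVP raises the barrier, counted from the minimum at the reactant end of the path, by 8.8 kcal/mol.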